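Start with the groups, and keep the drawing in front of you: `CC[C@H:2]1[C:7](=O)[C:4](OC)=[C:6]1OC>>CC/[CH:2]=[C:6](/OC)[C:4](OC)=[C:7]=O`.

On the left you have a four-membered ring of carbon atoms, and you can walk round it as C2, C7, C4, C6 and back to C2. What sits on each of them? C2 carries an ethyl group and one hydrogen, and it is a stereocentre, drawn with a defined configuration. C7 carries the carbonyl oxygen. C4 and C6 each carry a methoxy group, and those two atoms share the one carbon-carbon double bond of the ring.

As drawn, from left to right, this step is an electrocyclic ring opening of a cyclobutenone to a vinylketene.

Now take the ring apart, bond by bond. Which bond breaks? C7-C2 breaks, the single bond between the carbonyl carbon and the carbon with the ethyl group, and the ring is open. Does any new pair of atoms become bonded? No: the other three changes all lie on bonds the ring already has. C7-C4 rises to a double bond. C6-C2 rises to a double bond. C4-C6 drops to a single bond. And the groups? Each stays on its carbon, with the methoxy groups on C4 and C6, the ethyl group and the hydrogen on C2, and the oxygen on C7.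

What, then, is new on the right? You now have an open chain with two new double bonds, separated by the single bond C4-C6. C7 is the ketene carbon, doubly bonded to C4 and to its oxygen, and it bears nothing else. C2 has stopped being a stereocentre and is an alkene carbon with its hydrogen and ethyl group, and that ethyl group is drawn trans to the methoxy group on C6 across C6-C2.

Both barriers count from the minimum at the reactant end of the path, at B3LYP-D3(BJ)/def2-SVP, with geometries and harmonic frequencies of that level, as an ideal gas at 298.15 K and 1 atm; in this class one molecule passes through the saddle point. Added here are the changes in zero-point energy and thermal enthalpy and the entropy term, which is minus the temperature times the change in entropy. This reaction's barrier: 30.2 kcal/mol in electronic energy, 29.0 kcal/mol in free energy; the correction is -1.2 kcal/mol. Four in five of 96 counted reactions of the class show a correction from -2.0 kcal/mol to -1.0 kcal/mol, median -1.4 kcal/mol; here it lies inside that range. Among these reactions a correction of -1.4 kcal/mol brought the electronic barrier to the one in free energy, within a margin of 0.6 kcal/mol, in at least four cases in five. Here: 28.8 kcal/mol with the median correction, 29.0 kcal/mol by the calculation: 0.2 kcal/mol apart, inside the margin.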